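`N[C:5](=[N:8][CH:3]=O)[NH2:2]`

Two amino groups sit on C5 and a formyl group sits on N8 in the step drawn as `N[C:5](=[N:8][CH:3]=O)[NH2:2]>>N[C:5]#[N:8].O=[CH:3][NH2:2]`. The bonds that change in this step: a carbon-nitrogen bond forms, two carbon-nitrogen bonds break and a carbon-nitrogen double bond becomes a triple bond; the members of its class, steps that start from one molecule, drawn from a public data set and recomputed here, share this pattern. The sorting looks at the changing bonds and at which of them share an atom, at nothing beyond in the molecule; the members hold up to 9 non-hydrogen atoms. The reactant is a guanidine carrying a formyl group: C5 is its central carbon, joined to the labelled amino nitrogen N2, to a second, unlabelled amino group and by a double bond to N8. N8 has no hydrogen as drawn, and its single bond runs to C3, which holds a double bond to oxygen and one hydrogen. N2 and C3 are not bonded in the reactant; the path between them runs through C5 and N8. In the step, the amino nitrogen N2 passes from C5 to C3: N2-C3 forms and C5-N2 breaks. C3-N8 breaks as well, and C5-N8 rises to a triple bond. At the saddle point N2, C3, N8 and C5 form a ring of four atoms. The products are cyanamide, in which C5 bears N8 and the unlabelled amino group, and formamide, in which C3 bears N2. Counted from the minimum at the reactant end of the path: electronic energies, gas phase, geometries from B3LYP-D3(BJ)/def2-SVP throughout. -0.3 kcal/mol: by so much this step's barrier moves from M06-2X/def2-TZVP, 75.2 kcal/mol, to ωB97M-V/def2-TZVP, 74.9 kcal/mol. The class's own record, 36 steps computed alike: a median move of -1.3 kcal/mol, eight of ten from -2.0 kcal/mol to -0.4 kcal/mol: this step lies over the upper end of that span. The barrier at ωB97M-V/def2-TZVP of a next step computed alike is estimated by its barrier at M06-2X/def2-TZVP with the class's median added, give or take 0.9 kcal/mol: it held in eight of ten or more of these steps. For this step the sum of 75.2 kcal/mol and the median is 73.9 kcal/mol; the barrier at ωB97M-V/def2-TZVP is 74.9 kcal/mol, 1.0 kcal/mol away, outside the allowance; without the median the distance is 0.3 kcal/mol; for this one step adding the median widens the miss. This step belongs to the 36 steps counted.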